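Which bonds have to be made and which broken can be read from the drawing: `C[C:7](=[CH2:8])[C:6](C=O)=[N+:2]=[N-:5]>>C[C:7]1=[C:6](C=O)[N:2]=[N:5][CH2:8]1`. The step drawn here, read from left to right, is a 1,5-electrocyclisation of a vinyldiazo compound to a 3H-pyrazole. One new bond has to be made, C8-N5, and it joins the terminal nitrogen N5 of the diazo unit to the methylene end C8 of the alkene. None has to be broken outright. C8-C7 and C6-N2 drop to single bonds, and C7-C6 rises to a double bond. The starting molecule is an open chain: C6 carries the formyl group and the diazo unit, with a formal plus charge on N2 and a formal minus charge on N5, while C7 carries a methyl group. The product has no formal charges and holds a five-membered ring of C6, N2, N5, C8 and C7, with two hydrogens on C8.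

No structure was relaxed in a solvent model: each such model acts on the gas-phase geometries as they are; each barrier stands above the reactant at its lowest located minimum; every barrier here is an electronic energy at B3LYP-D3(BJ)/def2-SVP. For this step a barrier of 26.6 kcal/mol in a conductor-like polarizable continuum model of acetonitrile stands beside one of 25.9 kcal/mol in the SMD (solvation model based on density) continuum model of acetonitrile, a shift of -0.7 kcal/mol with the change of model. With 97 steps of this class counted, eight of ten shifts lie from -0.7 kcal/mol to -0.3 kcal/mol, around a median of -0.6 kcal/mol; this step belongs to those counted and lies at the lower edge of that span. For a further step that belongs to this class, its barrier in the conductor-like model of acetonitrile less 0.6 kcal/mol stands for the one in the SMD model of acetonitrile, in most cases within 0.3 kcal/mol, the span's greatest distance from the median; the margin speaks of the shift alone and leaves open whether either model is right. Taking this step as the case, 26.6 kcal/mol less 0.6 kcal/mol is 26.0 kcal/mol; computed in the SMD model of acetonitrile, the barrier is 25.9 kcal/mol; the two lie 0.1 kcal/mol apart, inside the margin; without the 0.6 kcal/mol of the rule the gap is 0.7 kcal/mol.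

How often such an estimate holds was counted on some computed cases of the class; for further cases it may hold less often.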